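A: The sugar ring, the adenine and the ether arm stay the same on both sides of the step.

B: Here is the cobalt hydride complex of the allyl ether of the nucleoside: `[CoH:3]<-1(<-[C-]#[O+])(<-[CH:1](=[CH2:2]1)CO[C@H]1[C@H](O)[C@@H](CO)O[C@H]1n1c2c(c(ncn2)N)nc1)(<-[C-]#[O+])<-[C-:4]#[O+]>>[Co:3](<-[C-]#[O+])(<-[C-:4]#[O+])(<-[C-]#[O+])[C@@H:1]([CH3:2])CO[C@@H]1[C@H](n2c3ncnc(N)c3nc2)O[C@H](CO)[C@H]1O`.

A: What sits on the metal?

B: The ligands on Co3 at the start include three carbon monoxide ligands. Co3 also holds H3 and the side-on alkene C1-C2, and C1 carries the ether arm to the nucleoside.

A: And what happens to them?

B: The step is a hydride shift from cobalt to the end carbon of a bound alkene. C2-H3 forms, and Co3-H3 and Co3-C2 pass into an agostic contact.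

A: This is a single step of the cycle, from a complex treated as already formed.

B: The complex was taken as a singlet throughout, and one arrangement of the ligands was computed.

A: The origin of energies and coordinates is a neural network potential, OrbMol v2; OrbMol v2 aims to copy ωB97M-V/def2-TZVPD, and a small network taught at this level on like steps corrected both geometries and energies.

B: No other reactive group of the molecule was tested.

A: The forecaster saw the drawing, the kind of step, the method and a note on the starting form, and no number. The forecaster reasoned that the alkene first had to turn until C1 and C2 came into one plane with Co3 and H3, and it counted the cost of that turn inside the barrier, as the turn weakened the donation from the metal into the alkene. It judged that hydrogen moved easily, its round orbital bonding in several directions at once, and that the carbonyl ligands kept the hydride mobile. It expected an unsaturated alkyl that a contact from the new methyl group could support, and therefore a step about level or mildly uphill, with a low saddle point, early to midway. It reasoned that the ether oxygen near C1 withdrew a little electron density, and that the bulky nucleoside lay too far off to add anything beyond a small conformational penalty. It expected C2-H3 to be still long at the saddle point, and Co3-H3 to be only a little stretched.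

B: How far up did the path go?

A: Barriers are counted from the first minimum, in gas-phase electronic energy. The step climbs to a saddle point 8.7 kcal/mol above the start. The barrier is that of one starting conformer.

B: On the barrier the forecaster named 10.0 kcal/mol, which is 1.3 kcal/mol too high.

A: And where does it finish?

B: End minus start comes to -0.2 kcal/mol, and the two count as level. Electronic energies hold no zero-point energy, while a hydrogen moves in this step.

A: What about the new bond?

B: C2-H3 is 1.67 Å at the saddle and 1.16 Å in the product form. The guess for C2-H3 at the saddle point, 1.70 Å, was 0.03 Å too long.

A: And the bonds to the metal?

B: In the reactant form Co3-H3 is 1.46 Å, at the transition state 1.49 Å, in the product form 1.77 Å. For Co3-H3 at the saddle the guess stood at 1.53 Å, 0.04 Å too long. Co3-C2 is 2.07 Å in the reactant form, 2.11 Å in the transition state and 2.22 Å in the product form. Co3-C1 moves from 2.07 Å in the transition state to 1.96 Å in the product form.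

A: What becomes of the alkene?

B: In the reactant form C1-C2 is 1.39 Å, at the saddle point 1.40 Å, in the product form 1.50 Å. At the start the alkene lies across the line from Co3 to H3, and at the transition state it is still partly turned. At the transition state the angle C1-Co3-H3 comes to 87°.

A: And the carbonyl C4?

B: At the start C4 stands opposite H3 on Co3, and at the end it stands beside H3. In the reactant form Co3-C4 is 1.84 Å, at the transition state 1.80 Å, in the product form 1.77 Å.

A: What holds the alkyl at the end?

B: At the end H3 and C2 are held by Co3 in an agostic contact that is not drawn. The drawing fixed which carbon ends on cobalt, and the calculation did not choose it.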